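Bonds to keep track of in `CC(=O)/[CH:4]=[S+:3]/[O-:6].C[C:8]#[C:5]c1ccoc1>>CC(=O)[C@H:4]1[S:3][O:6][C:5](c2ccoc2)=[C:8]1C`: C4-C8 and O6-C5 are the two that form. Reading the two sides, C4-S3 drops to a single bond, and C8-C5 goes from triple to double. C4 carries the acetyl group and one hydrogen, C8 the methyl group, C5 the furan ring. S3 and O6 stay bonded to each other, so C4, S3, O6, C5 and C8 end up in one five-membered ring, with C5 and C8 still joined by a double bond. The formal charges on S3 and O6 are gone in the product.

As drawn, from left to right, this step is a 1,3-dipolar cycloaddition of a sulfine (a thiocarbonyl oxide) to an alkyne. This sulfine has two forms, and this step starts from the one with the larger group on carbon across from the oxygen; its barrier and reaction energy count from that form alone.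

What I need to pin down for these notes: how high does the saddle point stand, how many different numbers can honestly be called its barrier, and how far apart do they lie?

Ground rules: the level is ωB97M-V/def2-TZVP//B3LYP-D3(BJ)/def2-SVP in the gas phase, the energies are given in electronic energy and a barrier is counted from the separated molecules, unless something else is named. The bare starting value for this saddle point is a barrier of 22.5 kcal/mol above the separated molecules, in electronic energy at ωB97M-V/def2-TZVP//B3LYP-D3(BJ)/def2-SVP in the gas phase. From here I go up the ladder of corrections one term at a time, keeping the same saddle point and the same two separated molecules.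

With zero-point energy included, the saddle point has a barrier of 23.7 kcal/mol above the separated molecules, in electronic energy with zero-point energy at ωB97M-V/def2-TZVP//B3LYP-D3(BJ)/def2-SVP in the gas phase. At B3LYP-D3(BJ)/def2-SVP in the gas phase, electronic energy with zero-point energy in place of electronic energy raises the barrier, counted from the separated molecules, by 1.2 kcal/mol. Enthalpy comes next, and the step shows a barrier of 23.1 kcal/mol above the separated molecules, in enthalpy at ωB97M-V/def2-TZVP//B3LYP-D3(BJ)/def2-SVP in the gas phase. At B3LYP-D3(BJ)/def2-SVP in the gas phase, enthalpy in place of electronic energy moves the barrier, counted from the separated molecules, by 0.6 kcal/mol: the two values count as about the same.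

The free energy of activation is the gap in Gibbs free energy between the saddle point and the separated reactants in their standard state. On that scale the step carries a barrier of 38.4 kcal/mol above the separated molecules, in free energy (harmonic, 1 atm) at ωB97M-V/def2-TZVP//B3LYP-D3(BJ)/def2-SVP in the gas phase. At B3LYP-D3(BJ)/def2-SVP in the gas phase, free energy (harmonic, 1 atm) in place of electronic energy raises the barrier, counted from the separated molecules, by 15.9 kcal/mol. Switching the low modes to the Grimme treatment gives a barrier of 38.4 kcal/mol above the separated molecules, in free energy (low modes after Grimme, 1 atm) at ωB97M-V/def2-TZVP//B3LYP-D3(BJ)/def2-SVP in the gas phase. Changing the standard state, with harmonic modes, gives a barrier of 36.5 kcal/mol above the separated molecules, in free energy (harmonic, 1 M) at ωB97M-V/def2-TZVP//B3LYP-D3(BJ)/def2-SVP in the gas phase. For the final entry, with Grimme low modes at that standard state, I note a barrier of 36.5 kcal/mol above the separated molecules, in free energy (low modes after Grimme, 1 M) at ωB97M-V/def2-TZVP//B3LYP-D3(BJ)/def2-SVP in the gas phase.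

Now the far end of the path, the closed ring itself.

The path closes with a -51.9 kcal/mol reaction energy between the minima at the two ends of the path, in electronic energy at B3LYP-D3(BJ)/def2-SVP in the gas phase. The same two minima show a -45.2 kcal/mol reaction energy between the minima at the two ends of the path, in electronic energy at ωB97M-V/def2-TZVP//B3LYP-D3(BJ)/def2-SVP in the gas phase.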